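Begin at the reactant end of the path, before any bond has started to change. The reaction as drawn, with its reacting atoms labelled, is `C[C:2]1=[CH:5][C@H:6](F)[O:9]1>>C[C:2](/[CH:5]=[CH:6]/F)=[O:9]`. On the left stands `CC1=C[C@H](F)O1`, on the right `CC(=O)/C=C/F`. The step drawn here, read from left to right, is a four-electron ring opening of a 2H-oxete.

What do you see in the reactant? You see a four-membered ring of three carbons and one oxygen, with one double bond inside it. Now walk round that ring by the labels. C2 carries a methyl group and is joined by the double bond to C5. C5 carries one hydrogen and has a single bond to C6. C6 is a stereocentre: it bears a fluorine and a hydrogen, and it is joined to O9. O9 links C6 to C2 and bears nothing else.

And the product? It is an open chain, a methyl ketone with an alkene beside its carbonyl group. C2 is now the carbonyl carbon, O9 is its oxygen, and the methyl group is still on C2. C5 and C6 are the two alkene carbons. C5 still has its one hydrogen, and C6, at the end of the chain, still has its fluorine and its hydrogen. The alkene is drawn trans, with the fluorine and C2 on opposite sides of it, and C6 is no longer a stereocentre.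

Which bonds change? Lay the two drawings side by side and go through them atom by atom. Both hold the same atoms, so nothing enters and nothing leaves. O9-C6 breaks, and it is the one bond lost. No bond forms between atoms that were apart. O9-C2 rises to a double bond. C5-C6 rises to a double bond. C2-C5 drops to a single bond. That makes four bonds in play: one breaks, and three keep their atoms and change their order.

What stands at the reacting atoms? The fluorine is on C6, at one end of the breaking bond, and the methyl group is on C2, the atom bonded to both O9 and C5. C5 has a hydrogen alone.

So where on the path does the saddle point of this step lie?

How far a bond has come means the share that it has made of its change in Wiberg bond order between the path's two ends; energies are electronic, at B3LYP-D3(BJ)/def2-SVP, in the gas phase, counted from the minimum at the reactant end of the path. The step has a barrier of 19.7 kcal/mol and a reaction energy of -24.8 kcal/mol. At the saddle point O9-C6 measures 1.95 Å (bond order 0.49). There the breaking bond has come 49% of its way; in its class, 209 steps computed alike, the median is 48% and eight of ten lie between 45% and 57%: this step lies inside that span. Halved at the median of their reaction energies, -27.6 kcal/mol, these steps show a median of 48% at the saddle points of the more downhill half and of 50% in the other half: 2 points apart, the more downhill half the less far along, but step by step the tie is weak (a correlation of +0.23 between reaction energy and progress; under +0.50): in this class the two halves do not part clearly; this step is of the less downhill half. Three classes computed alike, in the order of their median reaction energies, each with that median and with the median of how far the bonds have come at its saddle points: 45 steps of the kind an addition of a singlet carbene to an alkyne (a cyclopropene forms): -66.8 kcal/mol, 26%; this step's own class, 209 steps: -27.6 kcal/mol, 48%; 210 steps of the kind a Diels-Alder reaction of an azine with an alkene: -7.0 kcal/mol, 42%. A next step of this step's class has 9 points to allow for around the class's median: eight of ten or more of its steps keep within that. At the more reliable ωB97M-V/def2-TZVP the median reaction energy for the Diels-Alder reaction of an azine with an alkene would be about -13 kcal/mol in place of -7.0 kcal/mol.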